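I look at what is drawn: `C/[CH:1]=[CH:2]\[CH:5]=[O:3].CO[C:9](C)=[CH2:6]>>CO[C@:9]1(C)[O:3][CH:5]=[CH:2][C@@H:1](C)[CH2:6]1`. C1 carries a methyl group and is double-bonded to C2. C2 is joined to C5, the aldehyde carbon, and C5 is double-bonded to O3. In the other molecule C9 carries a methoxy group and a methyl group, and C6 is a bare methylene end. As drawn, from left to right, this step is a hetero-Diels-Alder reaction of a heterodiene with an alkene.

I commit to the bonds. C1-C6 forms and O3-C9 forms. C1-C2 drops to a single bond, C5-O3 drops to a single bond, and C6-C9 drops to a single bond. C2-C5 rises to a double bond. The product ring holds six atoms, and C9 ends up with two oxygens on it.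

What would someone expect from these structures alone? The forecaster reasoned that the enal would be electron poor and the enol ether electron rich. It reasoned that the methoxy group on C9 would push density onto C6, and that C6 would reach toward C1. The forecaster expected positive charge on C9 and negative charge on O3 in the transition state. That polarization should lower the barrier. The s-cis arrangement of the enal should cost some energy. The methyl group on C1 and the two groups on C9 should push the barrier back up. For the reaction energy, the forecaster reasoned that two pi bonds would be traded for two new sigma bonds. It expected the ring and the carbon with two oxygens to make the step downhill. It expected the strong carbonyl pi bond to make the step less downhill than an all-carbon case.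

Before any energy I fix the convention: unless the sentence names something else, read every energy as electronic energy at ωB97M-V/def2-TZVP on geometries from B3LYP-D3(BJ)/def2-SVP in the gas phase and every barrier as measured from the separated molecules. Now the height of the climb. The calculation gives a barrier that comes to 20.2 kcal/mol in electronic energy above the separated molecules at ωB97M-V/def2-TZVP//B3LYP-D3(BJ)/def2-SVP in the gas phase. The blind forecast of 20.0 kcal/mol for the barrier in electronic energy above the separated molecules at ωB97M-V/def2-TZVP//B3LYP-D3(BJ)/def2-SVP in the gas phase lies 0.2 kcal/mol under the calculated value and counts as a hit.

The same geometries at other levels come next. The barrier in electronic energy above the separated molecules in the gas phase, always with the saddle point and the minima on both sides as optimised at B3LYP-D3(BJ)/def2-SVP, comes to 13.6 kcal/mol at B3LYP-D3(BJ)/def2-SVP, 18.9 kcal/mol at M06-2X/def2-TZVP, 15.2 kcal/mol at PBE0-D3(BJ)/def2-TZVP, 18.1 kcal/mol at ωB97X-D/6-311+G(d,p) and 20.2 kcal/mol at ωB97M-V/def2-TZVP. I take the shifts one at a time. Going from B3LYP-D3(BJ)/def2-SVP to M06-2X/def2-TZVP//B3LYP-D3(BJ)/def2-SVP, in electronic energy in the gas phase, raises the barrier, counted from the separated molecules, by 5.3 kcal/mol. Next, going from B3LYP-D3(BJ)/def2-SVP to PBE0-D3(BJ)/def2-TZVP//B3LYP-D3(BJ)/def2-SVP, in electronic energy in the gas phase, raises the barrier, counted from the separated molecules, by 1.6 kcal/mol. The third one: going from B3LYP-D3(BJ)/def2-SVP to ωB97X-D/6-311+G(d,p)//B3LYP-D3(BJ)/def2-SVP, in electronic energy in the gas phase, raises the barrier, counted from the separated molecules, by 4.5 kcal/mol.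

Last I wrap the molecules in a continuum. The barrier, counted from the separated molecules, moves by 0.6 kcal/mol on the way from the gas phase into a conductor-like polarizable continuum model of acetonitrile, at B3LYP-D3(BJ)/def2-SVP, in electronic energy: the two values count as about the same. A second model of that solvent comes in here: the barrier, counted from the separated molecules, moves by 0.8 kcal/mol on the way from the gas phase into the SMD (solvation model based on density) continuum model of acetonitrile, at B3LYP-D3(BJ)/def2-SVP, in electronic energy: the two values count as about the same. Now the other solvent. The barrier, counted from the separated molecules, moves by 0.2 kcal/mol on the way from the gas phase into a conductor-like polarizable continuum model of toluene, at B3LYP-D3(BJ)/def2-SVP, in electronic energy: the two values count as about the same. Its second model stands beside it: the barrier, counted from the separated molecules, moves by 0.3 kcal/mol on the way from the gas phase into the SMD (solvation model based on density) continuum model of toluene, at B3LYP-D3(BJ)/def2-SVP, in electronic energy: the two values count as about the same.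

Where does the step lead? The path ends in a reaction energy that comes to -29.2 kcal/mol in electronic energy between the minima at the two ends of the path at ωB97M-V/def2-TZVP//B3LYP-D3(BJ)/def2-SVP in the gas phase. I also note a reaction energy that comes to -25.2 kcal/mol in electronic energy between the minima at the two ends of the path at B3LYP-D3(BJ)/def2-SVP in the gas phase. I finish with a reaction energy that comes to -34.5 kcal/mol in electronic energy between the separate, relaxed molecules of the two sides at ωB97M-V/def2-TZVP//B3LYP-D3(BJ)/def2-SVP in the gas phase. The blind forecast of -24.0 kcal/mol for the reaction energy in electronic energy between the separate, relaxed molecules of the two sides at ωB97M-V/def2-TZVP//B3LYP-D3(BJ)/def2-SVP in the gas phase lies 10.5 kcal/mol over the calculated value.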